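`O[c:3]1[c:6](O)[c:4](O)[nH][cH:8]1`

Start with what the drawing gives you: a five-membered ring with hydroxyl groups on C3, C6 and C4, and a hydrogen on C8: `O[c:3]1[c:6](O)[c:4](O)[nH][cH:8]1>>O[C:3]1=[C:6](O)[C:4]2(O)N[CH:8]12`. The steps of one class all share one pattern of changing bonds between the same elements; in this step a carbon-carbon bond forms, an aromatic carbon-carbon bond becomes a double bond, two aromatic carbon-carbon bonds become single bonds and two aromatic carbon-nitrogen bonds become single bonds; the members are steps that start from one molecule, taken from two public data sets and computed anew. The sorting looks at the changing bonds and at which of them share an atom, at nothing beyond in the molecule; the members hold up to 9 non-hydrogen atoms.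

What are you looking at on the left? A pyrrole, whose ring nitrogen carries a hydrogen and stands between C4 and C8. Which atoms join? C4 and C8, the two ring carbons bonded to that nitrogen. One end of the new bond carries a hydroxyl group and the other a hydrogen. Next to these ends stand C6, beside C4, and C3, beside C8, each with a hydroxyl group of its own.

And what changes? C4-C8 forms between the two carbons flanking the nitrogen. C4-C6 drops to a single bond, C3-C8 drops to a single bond, and C6-C3 rises to a double bond.

What do you have on the right? A bicyclic molecule: a three-membered ring of two carbons and the nitrogen shares an edge with a four-membered ring of four carbons. Their shared edge is C4-C8. C4 now bears a hydroxyl group, the nitrogen, C6 and C8. C8 now bears a hydrogen, the nitrogen, C3 and C4. C3 and C6 each bear a hydroxyl group on the double bond.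

Measured from the minimum at the reactant end of the path, the two barriers share one level, B3LYP-D3(BJ)/def2-SVP, which also gave geometries and harmonic frequencies; the gas counts as ideal, 1 atm, 298.15 K; in this class one molecule passes through the saddle point. The Gibbs free energy of activation is the electronic barrier plus the changes in zero-point energy and thermal enthalpy, plus the entropy term, which is minus the temperature times the change in entropy. -0.9 kcal/mol: that is the correction of this step, whose barrier is 90.1 kcal/mol in electronic energy and 89.2 kcal/mol in free energy. Among 58 steps of this class the correction runs from -2.8 kcal/mol to -0.9 kcal/mol in four cases of five, with -1.8 kcal/mol as its median; the step told here lies at the upper end of that range. Taking 1.8 kcal/mol off the electronic barrier of each of these steps gave the one in free energy to within 1.0 kcal/mol in at least four cases in five: the margin to keep. On this step the rule predicts 88.3 kcal/mol, the calculation finds 89.2 kcal/mol, 0.9 kcal/mol away, inside the margin.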